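Take the step as drawn, and start with the groups on and next to the reacting atoms: `C[C:6]#[N+:9][C-:8](c1ccoc1)[CH:3]=[CH2:2]>>C[C:6]1=[N:9][C:8](c2ccoc2)=[CH:3][CH2:2]1`. The step drawn here, read from left to right, is a 1,5-electrocyclisation of a C-vinyl nitrile ylide.

What stands on the left? You have an open chain with two formal charges, a plus on N9 and a minus on C8. A methyl group sits on C6, the carbon triply bonded to N9. C8 bears a furyl group, attached through a ring carbon that has no bond to the ring oxygen. Next to C8 stands the vinyl group: C3 carries one hydrogen, and C2 is the methylene end. Which atoms are the ends that meet? C2 at one end of the chain and C6 at the other, with C3, C8 and N9 between them.

And on the right? You find a neutral molecule with a new five-membered ring, made of one nitrogen and four carbons. Neither formal charge appears on this side. Which bond is new? C6-C2 forms, and it closes that ring. Which bonds are gone? None of the bonds on the left is gone altogether; three of them change their drawn type. C3-C2 drops to a single bond. C8-C3 rises to a double bond. C6-N9, a triple bond on the left, stands as a double bond on the right.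

The class is one in which one molecule becomes another; the two reaction energies told here are taken between the reactant and the product, each at its lowest located minimum, as the product side's energy less the reactant side's; the level is B3LYP-D3(BJ)/def2-SVP in the gas phase, for geometries and harmonic frequencies too; free energies are for ideal gases at 298.15 K, each species at 1 atm. A correction of +3.7 kcal/mol leads from this step's reaction energy of -43.8 kcal/mol in electronic energy to -40.1 kcal/mol in free energy. Zero-point energy and thermal enthalpy give +0.9 kcal/mol of the correction, the entropy term +2.8 kcal/mol. Leaving the class aside and counting all 14,077 computed steps in which one molecule becomes another, none larger than 26 non-hydrogen atoms, around a median of 0.0 kcal/mol, four in five of the corrections lie from -1.7 kcal/mol to +2.8 kcal/mol; so a step of no known class is estimated by its electronic reaction energy unchanged, with 2.8 kcal/mol as the margin. Within the class, over 99 counted steps, the correction has its median at +3.4 kcal/mol; +2.6 kcal/mol to +4.0 kcal/mol holds four of five; this step lies inside that range. The finer rule puts the reaction energy in free energy of a further step of the class at its electronic reaction energy plus 3.4 kcal/mol, margin 0.8 kcal/mol (how far that range reaches from its median); both margins are on the correction between the two kinds of energy, neither on the level's own error. On this step the coarser rule adds nothing: -43.8 kcal/mol against -40.1 kcal/mol computed, 3.7 kcal/mol apart, outside the coarser rule's margin of 2.8 kcal/mol. With the class's median instead, -43.8 kcal/mol plus 3.4 kcal/mol makes -40.4 kcal/mol, 0.3 kcal/mol away from the computed -40.1 kcal/mol, inside the class's margin of 0.8 kcal/mol; here the class's rule comes nearer. This step's electronic reaction energy is better taken from ωB97M-V/def2-TZVP, which on the same geometries gives -53.1 kcal/mol.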